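Let us put on the board what the forecaster could see: the two drawn structures, `[CH:2]#[C:3][C:1](C)=C(N)N` on the left and `C[C@]1(C(N)=[NH2+])[C-]=C1` on the right, the list of bonds that change, and the level and medium of the calculation. It could not see any energy, any length or any bond order.

What do the drawings themselves say? C1 carries a methyl group, a double bond to the carbon that bears the two amino groups, and a single bond to C3. C3 is triply bonded to C2, the terminal carbon with its hydrogen. In the product C1-C2 forms, so a ring of three atoms closes: C1, C2 and C3. The drawn product has a formal negative charge on C3 and a formal positive charge on one nitrogen of the group attached to C1. We write the labelled reaction underneath so that nobody mixes up the atoms: `C[C:1](=C(N)N)[C:3]#[CH:2]>>C[C@@:1]1(C(N)=[NH2+])[CH:2]=[C-:3]1`.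

Now the forecaster's line of thought. The forecaster reasoned that the electron pair of the double bond at C1 would build the new bond, and that a pair of the triple bond would be pushed onto C3. It reasoned that the two amino groups would spread the positive charge, while nothing much would help the negative charge on C3. The forecaster expected separated charges without any surrounding medium to be costly, so the product should lie high above the starting enyne. The small unsaturated ring was expected to add to that cost. From there the forecaster argued that a ring closure of this kind would already be expensive without any such penalty, and that the penalty should push the barrier up further. It also reasoned that the transition state should look like the product because the product should lie so high. The ring would then be close to closed there, and C1-C2 should be approaching its final length.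

We turn to the geometry of the saddle point. The calculation gives C1-C2 at 2.01 Å at the transition state, and C1-C2 at 1.51 Å at the product end of the path. The ring of three atoms is the shape of the transition state, and the vibration that carries the molecule through it appears as a single imaginary frequency of 514i cm-1. How far have the bonds gone? A convention is needed here: bond orders are Wiberg bond orders in the IAO basis and charges are IAO charges. The calculation gives C1-C2 with a bond order of 0.33 at the transition state, next to C3-C2 with a bond order of 2.42 and C1-C3 with a bond order of 0.83. On the new bond, C1-C2 has covered 35% of the way to its product bond order. As for the course of the path, along the path the bonds change in one stage.

Now we need energies, and a word on how we count them: what follows is electronic energy at B3LYP-D3(BJ)/def2-SVP in the gas phase wherever nothing else is named, with each barrier counted from the minimum at the reactant end of the path. For the climb the calculation gives a barrier of 58.2 kcal/mol in electronic energy above the minimum at the reactant end of the path at B3LYP-D3(BJ)/def2-SVP in the gas phase. Across the whole step it gives a reaction energy of 41.4 kcal/mol in electronic energy between the minima at the two ends of the path at B3LYP-D3(BJ)/def2-SVP in the gas phase.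

That leaves the guesses, one at a time. On the distance: the blind forecast of 1.95 Å for C1-C2 at the transition state came out 0.06 Å too short, which counts as a hit. On the height of the climb: the blind forecast of 45.0 kcal/mol for the barrier in electronic energy above the minimum at the reactant end of the path at B3LYP-D3(BJ)/def2-SVP in the gas phase came out 13.2 kcal/mol too low. On the place of the saddle point along the path: the blind forecast that the transition state would be late does not hold: this is an early transition state.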